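Which bonds have to be made and broken in `C/[CH:8]=[CH:2]/[CH2:9][SiH2:1]c1cccc([N+](=O)[O-])c1>>C[C@H:8]([CH:2]=[CH2:9])[SiH2:1]c1cccc([N+](=O)[O-])c1`? As drawn, from left to right, this step is a 1,3-silyl shift of an allylsilane. Read the labels with me. Si1-C8 forms and Si1-C9 breaks. Between those two carbons stands C2, bonded to both of them, and it takes part as well: C2-C8 drops to a single bond and C9-C2 rises to a double bond.

What do you start from? The reactant is a silane. Its silicon atom, Si1, carries two hydrogens, an aryl ring and the methylene carbon C9. That aryl ring is a benzene ring with a nitro group meta to silicon. C9 bears two hydrogens and is joined by a single bond to C2. C2 bears one hydrogen and is double-bonded to C8. C8 bears one hydrogen and a methyl group, and across that double bond the methyl group and C9 are drawn trans.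

Which groups stay out of the bond changes? The methyl group, the aryl ring with its nitro group, and the two hydrogens on silicon appear on both sides of the arrow, and reactant and product are isomers.

And what is new in the product? C8 now bears silicon, methyl, one hydrogen and C2, four different groups, and it is drawn as a stereocentre with one definite configuration. C9 has become a methylene end, double-bonded to C2.

On geometries from B3LYP-D3(BJ)/def2-SVP throughout: electronic energies in the gas phase, with barriers from the reactant at its lowest located minimum. This step's barrier reads 44.8 kcal/mol at M06-2X/def2-TZVP and 46.3 kcal/mol at ωB97M-V/def2-TZVP, a move by +1.5 kcal/mol. Of its class 34 steps are computed alike: for them that move has a median of +1.5 kcal/mol, and eight of ten lie between +1.1 kcal/mol and +1.9 kcal/mol: this step lies inside that span. A next step of this class computed alike: its barrier at M06-2X/def2-TZVP plus the class's median, give or take 0.4 kcal/mol, is what to expect at ωB97M-V/def2-TZVP: it held in eight of ten or more of these steps. Tried on this step: 46.3 kcal/mol expected, 46.3 kcal/mol found at ωB97M-V/def2-TZVP: off by 0.0 kcal/mol, inside the allowance.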